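`C[C:2](=[CH2:4])[N-:5][N+:7]#[C:9]c1ccc(F)cc1`

In this case the discussion can start from the drawing alone. The reacting atoms form an open chain that runs C4, C2, N5, N7, C9. C4 is a methylene end, double-bonded to C2. C2 also bears a methyl group and is bonded to N5, which carries the formal negative charge. N5 is bonded to N7, which carries the formal positive charge, and N7 is triple-bonded to C9. C9, at the other end of the chain, bears a para-fluorophenyl group. The reaction as drawn is `C[C:2](=[CH2:4])[N-:5][N+:7]#[C:9]c1ccc(F)cc1>>C[C:2]1=[N:5][N:7]=[C:9](c2ccc(F)cc2)[CH2:4]1`. As drawn, from left to right, this step is a 1,5-electrocyclisation of an N-vinyl nitrile imine.

One bond forms, C9-C4, and it joins the two ends of the chain, so a ring closes. The ring of the product has five atoms, and the product carries no formal charges. In the drawing, C2-C4 drops to a single bond, N5-C2 rises to a double bond, and C9-N7 goes from triple to double. C4 keeps its two hydrogens. The methyl group stays on C2, and the para-fluorophenyl group stays on C9. The drawing gives the connections and stops there; the heights along the path and the position of the transition state have to come from the calculation.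

For the energies in this discussion, unless something else is named, an energy here is an electronic energy at B3LYP-D3(BJ)/def2-SVP in the gas phase, and a barrier is counted from the minimum at the reactant end of the path. For the bonds, charges are IAO charges and bond orders are Wiberg bond orders in the IAO basis.

The bond to follow along the path is C9-C4. 2% of the way along the stretch of the path in which the bonds change the electronic energy at B3LYP-D3(BJ)/def2-SVP in the gas phase lies 11.8 kcal/mol above the minimum at the reactant end of the path; C9-C4 measures 2.74 Å (bond order 0.11).

Where does the transition state lie? 33% of the stretch of the path in which the bonds change lies before the transition state. Judged by how far the bond change has come at the transition state, 27% (under 40% early, over 60% late), the transition state is early; the per cent of the stretch says where it lies on the way, which is another measure. The path runs in one stage.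

How high is the transition state? The calculation gives a 16.5 kcal/mol barrier above the minimum at the reactant end of the path, in electronic energy at B3LYP-D3(BJ)/def2-SVP in the gas phase. Beside it stands a 12.8 kcal/mol barrier above the minimum at the reactant end of the path, in electronic energy at ωB97M-V/def2-TZVP//B3LYP-D3(BJ)/def2-SVP in the gas phase.

At what point of the stretch has the new bond made half of its change? C9-C4 has made half of its change by 50% of the stretch of the path in which the bonds change.

The pair to read next is again C9 and C4. 73% of the way along the stretch of the path in which the bonds change the electronic energy at B3LYP-D3(BJ)/def2-SVP in the gas phase lies 1.9 kcal/mol below the minimum at the reactant end of the path; C9-C4 measures 1.95 Å (bond order 0.79). The point at 73% of that stretch is not the path's end: its energy stands 39.2 kcal/mol above the minimum at the product end of the path. The step has a reaction energy of -41.1 kcal/mol between the minima at the two ends of the path, in electronic energy at B3LYP-D3(BJ)/def2-SVP in the gas phase. On the same geometries the more reliable ωB97M-V/def2-TZVP gives this step a reaction energy of -52.3 kcal/mol.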